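The forecaster thought of boron at the first look at the structures. Here is the step as drawn: `CCC[NH2+:9][BH3-:1].COC[N:5]=[CH2:7]>>CCC[NH:9][BH2:1].COC[NH:5][CH3:7]`. As drawn, from left to right, this step is a transfer of two hydrogens from an amine borane to an imine. Partner A is `[BH3-:1][NH2+:9]CCC`, which bears B1, N9, H1 and H9, and partner B is `[CH2:7]=[N:5]COC`, which bears N5 and C7. N9 carries the propyl group and N5 carries the methoxymethyl group. B1 and N9 are bonded on the left-hand side and stay bonded on the right. H1-C7 and H9-N5 form, B1-H1 and H9-N9 break, and C7-N5 drops to a single bond.

The forecaster reasoned that boron carried the negative charge and that H1 would be readily delivered as a hydride. It judged the imine an ordinary, fairly reactive one. The forecaster argued that losing H1 would leave a neutral borane stabilised by nitrogen, so the hydride transfer should run ahead of the proton transfer, but the premise is mistaken: losing the hydride alone leaves a cation with no lone pair on N9. The forecaster expected H9 to have moved only a short way from N9, with the new bond to N5 still long. The electronic cost of the transfer should be moderate. The forecaster argued that bringing two neutral molecules together would add a large entropic cost to the free energy of activation. The forecaster concluded that one transfer advanced and the other lagging would add up to a central transition state.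

Now the calculation, beginning with the course of the path. The path runs in one stage. The atom to look at next is H9, which travels from N9 to N5. Partner A starts out with H9-N9 measuring 1.03 Å at the reactant end of the path, and the saddle point has H9-N9 measuring 1.20 Å at the transition state. The forecast of 1.15 Å for H9-N9 was 0.05 Å too short, which counts as a hit. The other bond to that hydrogen appears as H9-N5 measuring 1.39 Å, then H9-N5 measuring 1.02 Å at the product end of the path. The blind forecast of 1.55 Å for H9-N5 at the transition state was 0.16 Å too long.

The other hydrogen is H1, which travels from B1 to C7. The path has B1-H1 measuring 1.23 Å at the reactant end of the path, then B1-H1 measuring 1.39 Å at the transition state. The carbon end of that transfer has H1-C7 measuring 1.44 Å, then H1-C7 measuring 1.11 Å at the product end of the path.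

Lengths alone leave the state of each bond open, and here a second measure helps: by bond order is meant the Wiberg bond order in the IAO basis, by charge the IAO charge, at B3LYP-D3(BJ)/def2-SVP. The bond order of H9-N5 at the transition state, 0.35, is smaller than that of H1-C7, 0.41. Of the two bonds being given up, the bond order of H9-N9 at the transition state, 0.54, and that of B1-H1, 0.53, are about the same. H9-N9 and H9-N5 are about equally far along at the transition state, and B1-H1 and H1-C7 are about equally far along at the transition state. The saddle point has a synchronicity of 0.92 at the transition state. Charge moves across as well: partner A has given up 0.17 e of charge at the transition state, and partner B has taken up 0.17 e of charge at the transition state. On average the four forming and breaking bonds stand at 40% of their change in bond order at the transition state. The blind forecast that the transition state would be central does not hold: the transition state is early.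

That leaves the energy of the step. Unless the sentence names something else, read every energy as free energy (harmonic, 1 atm) at ωB97M-V/def2-TZVP on geometries from B3LYP-D3(BJ)/def2-SVP in the gas phase and every barrier as measured from the separated molecules. Between the two sides the calculation puts a -29.1 kcal/mol reaction energy at ωB97M-V/def2-TZVP//B3LYP-D3(BJ)/def2-SVP in the gas phase, in free energy (harmonic, 1 atm), between the separate, relaxed molecules of the two sides. Getting to the saddle point means bending both molecules out of shape. The electronic distortion energy of partner A at B3LYP-D3(BJ)/def2-SVP in the gas phase, 25.7 kcal/mol, is larger than that of partner B, 11.7 kcal/mol. The 25.7 kcal/mol of electronic energy to distort partner A, the 11.7 kcal/mol of electronic energy to distort partner B and the electronic interaction energy of -35.3 kcal/mol between them add up to the barrier of 2.1 kcal/mol in electronic energy above the separated molecules at B3LYP-D3(BJ)/def2-SVP in the gas phase. One question remains, the height of the climb in free energy. On the geometries optimised at B3LYP-D3(BJ)/def2-SVP, the saddle point's and those of the minima on both sides, the barrier in free energy (harmonic, 1 atm) above the separated molecules in the gas phase comes to 13.5 kcal/mol at B3LYP-D3(BJ)/def2-SVP, 16.0 kcal/mol at B3LYP-D3(BJ)/6-31G(d), 10.9 kcal/mol at PBE0-D3(BJ)/def2-SVP, 15.7 kcal/mol at PBE0-D3(BJ)/def2-TZVP and 22.5 kcal/mol at ωB97M-V/def2-TZVP. The blind forecast of 27.0 kcal/mol for the barrier in free energy (harmonic, 1 atm) above the separated molecules at ωB97M-V/def2-TZVP//B3LYP-D3(BJ)/def2-SVP in the gas phase was 4.5 kcal/mol too high.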